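Read from the drawing, the reacting atoms carry two groups: in `CCOc1ccc(-[n:3]2[n:5][n:4][c:1](C)[n:8]2)cc1>>CCOc1ccc([N-:3][N+:8]#[C:1]C)cc1.[N:5]#[N:4]`, a para-ethoxyphenyl group sits on the ring nitrogen N3 and a methyl group on the ring carbon C1. As drawn, from left to right, this step is a loss of dinitrogen from a 2-substituted tetrazole to a nitrile imine. On the left stands one neutral molecule, whose ring has five members, four of them nitrogen and one carbon. Within that ring, N4 and N5 are neighbours, and each is also bonded to one further reacting atom: N4 to C1 and N5 to N3. Those two links, C1-N4 and N3-N5, are the two bonds that break. The pair N5 and N4 then stands apart as one of the two molecules on the right, dinitrogen, in which N5-N4 is a triple bond. The other molecule on the right is the nitrile imine, an open chain running N3, N8, C1, with the aryl group and the methyl group at its two ends. In that chain, C1-N8 is drawn as a triple bond. Every bond on the right joins atoms that are already bonded on the left. Formal charges appear on the right alone, and only in the chain: N3, the nitrogen bearing the aryl group, is negative, and N8, the central atom of the chain, is positive. Everything here is at B3LYP-D3(BJ)/def2-SVP in the gas phase, the geometries and harmonic frequencies too; the two reaction energies told here are taken between the separate, relaxed molecules of the two sides, as the product side's energy less the reactant side's; the class is one in which one molecule becomes two. A correction of -5.1 kcal/mol leads from this step's reaction energy of 23.1 kcal/mol in electronic energy to 18.0 kcal/mol with zero-point energy. Zero-point energy is what vibrations hold even at absolute zero; where one molecule splits, some of its vibrations turn into translation and rotation of the two parts, which takes from the product side's zero-point energy. Class aside, over 8,144 computed steps in which one molecule becomes two, none larger than 24 non-hydrogen atoms, -3.8 kcal/mol is the median correction, and from -5.0 kcal/mol to -2.4 kcal/mol lie four in five; so a step of no known class is estimated by its electronic reaction energy less 3.8 kcal/mol, with 1.4 kcal/mol as the margin. -5.2 kcal/mol is the median correction of 274 counted steps of this one class; four in five of them lie from -5.4 kcal/mol to -4.8 kcal/mol; the step told here stands inside that range. For a further step of the class: take 5.2 kcal/mol off its electronic reaction energy to obtain the one with zero-point energy; margin 0.4 kcal/mol, that range's farthest reach from its median; a margin here is on the correction alone, not on the reaction energy's own accuracy. For this step the coarser estimate is 19.3 kcal/mol, the computed value 18.0 kcal/mol: 1.3 kcal/mol away, inside the coarser rule's margin of 1.4 kcal/mol. By the class's median, 23.1 kcal/mol less 5.2 kcal/mol, the estimate for this step is 17.9 kcal/mol: a gap of 0.1 kcal/mol to the computed 18.0 kcal/mol, inside the class's margin of 0.4 kcal/mol; the nearer estimate is the class's.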